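`c12[n:5]([c:8](-[c:6]3[cH:3]c(cc[c:9]3[Cl:4])NC(CC(C)C)=O)[cH:2]cn1)[n:7]cc2C(c1sccc1)=O`

The bond C6-C8 is what moves here. It ties a chlorinated phenyl ring to a fused bicycle, at the carbon beside the bridgehead nitrogen N5. I start with the drawing.

`c12[n:5]([c:8](-[c:6]3[cH:3]c(cc[c:9]3[Cl:4])NC(CC(C)C)=O)[cH:2]cn1)[n:7]cc2C(c1sccc1)=O`

What happens here is a biaryl-type turn through the plane. I walk around the axis atom by atom. Of the four atoms beside the axis, N5 belongs to a fused ring, C2 bears a hydrogen, C9 bears a chlorine and C3 bears a hydrogen. The amide with its branched chain hangs on the phenyl ring, and the thienyl ketone sits on the pyrazole part of the bicycle. Both lie far from the axis. The origin of the energies and geometries is OrbMol v2, a neural network potential.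

The forecaster worked from the drawing and the motion alone. It pictured the chlorine on C9 pressed against H2 in the flat form and took that contact as the main source of strain. It judged H3, pointing towards N5 and N7, to be mildly attractive, a weak contact with the outward lone pair of N7, and it saw the wide exterior angles of the pyrazole ring leaving some room. It noted that this route avoided the worse meeting of chlorine with the nitrogen lone pair. It added that flattening regained conjugation with the electron-poor bicycle and that splayed angles and buckled rings eased the contact, and it therefore placed the barrier at or slightly below that of a singly ortho-chlorinated biaryl. At the start, it reasoned, the chlorine contact pushed the rings well out of plane, while residual conjugation and the contact from H3 to N7 kept them from standing perpendicular. It treated the amide and the thienyl ketone as remote, acting only through small electronic effects.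

Now I open the calculation. I begin with the geometry. At the top C9 faces C2 and C3 faces N5. The angle between the two ring planes moves from about 60° through 0° at the top to about 55°. The guess for the twist at the start, 56°, lay about 4° too narrow. I go on to the contacts. Where C9 passes C2, Cl4···H2 closes to 2.23 Å at the top. Where C3 passes N5, H3···N7 closes to 1.94 Å at the top. I check the frame around them next. C6-C8 comes to 1.50 Å at the top, against 1.48 Å at the outset and 1.48 Å at the finish. The angle C3-C6-C8 runs from 119° through 120° at the top to 119°. The torsion C9-C6-C8-N5 is -179° at the top.

I turn to the energies. The measure is gas-phase electronic energy, from the first minimum, except where stated. My path crosses a saddle point 9.2 kcal/mol above the start in electronic energy. The path began from a single initial conformer. On the barrier in electronic energy the forecaster offered 6.5 kcal/mol, which is 2.7 kcal/mol too low. I write down 10.5 kcal/mol as the free energy of activation at 298 K (Grimme's treatment of low modes). The potential was built to copy ωB97M-V with def2-TZVPD. I compare the two ends of the path. End minus start is 0.2 kcal/mol in electronic energy, too little to call one the lower. In free energy at 298 K the end lies at 0.6 kcal/mol against the start. The passage with C9 facing N5 was not computed.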